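Start with what you can read off the drawings, before any calculation comes into it. The diene partner, the same in all five members, is `FC(F)(F)[C:1]([CH:4]=[CH2:6])=[CH2:7]`. Find C1 first: it carries the trifluoromethyl group and stands between C7, a methylene end, and C4, whose double bond runs out to the other methylene end, C6. Now the other partner, the aldehyde of the 3-pyridyl member, `c1cncc(C[CH:2]=[O:3])c1`. C2 is the carbonyl carbon, O3 is its oxygen, and C2 also carries a methylene group, which bears the 3-pyridyl ring. The whole reaction of that member, drawn with its labels, is `FC(F)(F)[C:1]([CH:4]=[CH2:6])=[CH2:7].c1cncc(C[CH:2]=[O:3])c1>>FC(F)(F)[C:1]1=[CH:4][CH2:6][O:3][C@H:2](Cc2cccnc2)[CH2:7]1`.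

What has to happen to these atoms? Two bonds form: C7-C2 forms and C6-O3 forms. Read the product and you see the rest. C1-C4 rises to a double bond, while C7-C1 and C4-C6 each drop to a single bond, and C2-O3 drops to a single bond as well. The drawn product holds a six-membered ring with O3 as its one oxygen. At the transition state of each member, the reacting atoms form a ring of six atoms.

What differs from member to member? Only the group on the methylene next to C2, one carbon away from that reacting carbon. You can sort the members by what sits there. Three of them carry a six-membered ring: the 3-pyridyl member, with a nitrogen in its ring, then `O=CCc1ccc(F)cc1` and `O=CCc1ccc(Br)cc1`, each with a halogen at the ring position opposite the methylene. In the dimethylcarbamoyl member, `CN(C)C(=O)CC=O`, the methylene bears a carbonyl carbon joined to a nitrogen with two methyl groups. In the fluoro member, `O=CCF`, a fluorine stands directly on the methylene.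

So what would you forecast from the structures alone? The forecaster reasoned that the trifluoromethyl group would drain the diene of electron density. The forecaster argued that the barrier should then depend on how strongly C2 could accept density from C7. Anything that made the carbonyl more electrophilic should lower the barrier. Inductive pull should matter most at one carbon's distance. The forecaster expected that the fluoro member would have the lowest barrier, with the strongest pull closest to the carbonyl. The dimethylcarbamoyl member should come next, with its pull softened by the amide nitrogen. The forecaster reasoned that the 3-pyridyl member would come third, since its ring nitrogen would withdraw most strongly among the three rings. The forecaster expected that the 4-bromophenyl member would edge below the 4-fluorophenyl member, because the bromine would add a stabilizing contact with the diene. The para fluorine, for its part, should give some density back to its ring. That would leave the 4-fluorophenyl member with the highest barrier of the five.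

Now to the energies: what follows is electronic energy at ωB97M-V/def2-TZVP on geometries from B3LYP-D3(BJ)/def2-SVP in the gas phase, with each barrier counted from the separated molecules, wherever nothing else is named. The blind forecast that the barriers would rise in the order the fluoro member, the dimethylcarbamoyl member, the 3-pyridyl member, the 4-bromophenyl member and the 4-fluorophenyl member holds as far as the calculation tells them apart: in rising order of the barrier in electronic energy above the separated molecules at ωB97M-V/def2-TZVP//B3LYP-D3(BJ)/def2-SVP in the gas phase: the dimethylcarbamoyl member, 21.7 kcal/mol, and the fluoro member, 22.2 kcal/mol, about the same; the 4-bromophenyl member, 23.7 kcal/mol, and the 3-pyridyl member, 23.8 kcal/mol, and the 4-fluorophenyl member, 23.8 kcal/mol, about the same. Across the five members the calculation finds a range of 2.1 kcal/mol between the lowest and the highest value of the barrier in electronic energy above the separated molecules at ωB97M-V/def2-TZVP//B3LYP-D3(BJ)/def2-SVP in the gas phase in the series. Beside that stands a range of 1.6 kcal/mol between the lowest and the highest value of the barrier in electronic energy above the separated molecules at B3LYP-D3(BJ)/def2-SVP in the gas phase in the series.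

What else changes from member to member? Take one quantity at a time, and begin with the reaction energy. The three members with a ring on the methylene give a reaction energy of -32.3 kcal/mol in electronic energy between the separate, relaxed molecules of the two sides at ωB97M-V/def2-TZVP//B3LYP-D3(BJ)/def2-SVP in the gas phase for the 3-pyridyl member, a reaction energy of -32.0 kcal/mol in electronic energy between the separate, relaxed molecules of the two sides at ωB97M-V/def2-TZVP//B3LYP-D3(BJ)/def2-SVP in the gas phase for the 4-fluorophenyl member and a reaction energy of -31.1 kcal/mol in electronic energy between the separate, relaxed molecules of the two sides at ωB97M-V/def2-TZVP//B3LYP-D3(BJ)/def2-SVP in the gas phase for the 4-bromophenyl member. The amide case comes with a reaction energy of -32.2 kcal/mol in electronic energy between the separate, relaxed molecules of the two sides at ωB97M-V/def2-TZVP//B3LYP-D3(BJ)/def2-SVP in the gas phase for the dimethylcarbamoyl member. For the last aldehyde you find a reaction energy of -33.0 kcal/mol in electronic energy between the separate, relaxed molecules of the two sides at ωB97M-V/def2-TZVP//B3LYP-D3(BJ)/def2-SVP in the gas phase for the fluoro member.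

Next, step inside the saddle point, where one definition comes along: bond orders are Wiberg bond orders in the IAO basis and charges are IAO charges, at B3LYP-D3(BJ)/def2-SVP. Where on the path does that saddle point stand? The transition state is central in all five members. How long are the two new bonds there? For the carbon-carbon bond, the optimised structures have C7-C2 at 2.09 Å at the transition state of the 3-pyridyl member, C7-C2 at 2.09 Å at the transition state of the 4-fluorophenyl member and C7-C2 at 2.09 Å at the transition state of the 4-bromophenyl member. The remaining two have C7-C2 at 2.06 Å at the transition state of the dimethylcarbamoyl member and C7-C2 at 2.05 Å at the transition state of the fluoro member. Turn to the carbon-oxygen bond: in rising order of the length of C6-O3 at the transition state: the 3-pyridyl member, 1.98 Å, and the 4-bromophenyl member, 1.98 Å, and the 4-fluorophenyl member, 1.98 Å, and the dimethylcarbamoyl member, 1.98 Å, about the same; the fluoro member, 2.03 Å.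

One last quantity, the charge on the carbonyl carbon, and you can compare it across all five: in rising order of the charge on C2 at the transition state: the fluoro member, 0.15 e; the 3-pyridyl member, 0.18 e, and the 4-bromophenyl member, 0.18 e, and the 4-fluorophenyl member, 0.18 e, and the dimethylcarbamoyl member, 0.18 e, about the same.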